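`COc1ccc(/[CH:9]=[S+:1]/[O-:4])cc1.C[C:7]#[C:5]Br`

Read off the structures as drawn, the carbon C9 of `COc1ccc(/[CH:9]=[S+:1]/[O-:4])cc1` bears one hydrogen and an aromatic ring, and that ring carries a methoxy group para to C9. C9 is doubly bonded to S1, and S1 carries O4. S1 has a formal positive charge and O4 a formal negative charge, and the aromatic ring stands trans to O4 across the C9-S1 double bond. The partner, `C[C:7]#[C:5]Br`, is a propyne with a bromine on its terminal carbon: C5 bears the bromine, C7 bears the methyl group, and a triple bond joins the two.

The new bond C9-C5 forms between the carbon with the aromatic ring and the carbon with the bromine. The new bond O4-C7 forms between the oxygen and the carbon with the methyl group. In the same step, C9-S1 drops to a single bond and C5-C7 drops to a double bond.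

The product, `COc1ccc([C@@H:9]2[S:1][O:4][C:7](C)=[C:5]2Br)cc1`, contains a five-membered ring made up of one sulfur, one oxygen and three carbons, and it carries no formal charges. Going round this ring, C9 is bonded to S1, S1 to O4, O4 to C7, C7 to C5, and C5 back to C9. The hydrogen and the aromatic ring with its para methoxy group stay on C9, which is now a stereocentre, drawn with a single configuration. The methyl group stays on C7 and the bromine on C5, so both substituents of the triple bond end up on the ring double bond. C5, with its bromine, is the ring neighbour of C9, and C7, with its methyl group, is the ring neighbour of O4.

As drawn, this reaction is a 1,3-dipolar cycloaddition of a sulfine (a thiocarbonyl oxide) to an alkyne; a card of that class is counted over 39 such reactions that we have computed ourselves, each with a path that joins its two ends; all of them pair a thiocarbonyl S-oxide with an internal alkyne, and vary in the group trans to the oxygen on the thiocarbonyl S-oxide's hydrogen-bearing carbon and in the group on the triple bond across from the methyl group; the same holds of this reaction, which is not one of them. At ωB97M-V/def2-TZVP//B3LYP-D3(BJ)/def2-SVP in the gas phase, all energies are electronic; a barrier counts from the separated molecules. Eight of ten barriers of the card lie between 17.9 kcal/mol and 24.1 kcal/mol; the median, 21.2 kcal/mol, is the estimate for this reaction. The card's test on itself: each member is left out in turn and given the median of the others; the mean absolute error is 2.0 kcal/mol, and 49% of the estimates lie within two kcal/mol. Computed for this reaction itself, the barrier is 17.7 kcal/mol. That lies under the lower end of the span of the card's middle eight tenths. At 3.5 kcal/mol too high, the estimate's miss is larger than the card's mean error of 2.0 kcal/mol. At the saddle point, for C9-C5 eight of ten of the card's reactions have 2.16 Å to 2.31 Å; their median, the estimate, is 2.28 Å, and the calculation gives 2.27 Å, 0.01 Å from it; for O4-C7 eight of ten of the card's reactions have 2.09 Å to 2.28 Å; their median, the estimate, is 2.20 Å, and the calculation gives 2.18 Å, 0.02 Å from it. C9-C5 is the longer of the two forming bonds in the card's estimate and in the calculation alike. Judged by how far the bond changes have come, the transition state is early.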